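In `CC(=O)OC[C@:4]1([F:5])[N:8]=[N:1]1>>CC(=O)OC[C:4][F:5].[N:8]#[N:1]`, the bonds that have to be broken are C4-N8 and C4-N1. The step drawn here, read from left to right, is a loss of dinitrogen from a diazirine to a carbene. The reactant `CC(=O)OC[C:4]1([F:5])[N:8]=[N:1]1` has a three-membered ring made up of C4, N8 and N1, with N8-N1 drawn as a double bond. C4 is the only carbon of that ring; it bears F5 and a methylene group, and this methylene group carries the single-bonded oxygen of an acetate ester. No new bond joins two atoms that stood apart in the reactant. The product side holds two separate molecules. One is dinitrogen, `[N:8]#[N:1]`, made up of N8 and N1, with N8-N1 drawn as a triple bond. The other is the carbene `CC(=O)OC[C:4][F:5]`, in which C4 is bonded to two atoms, F5 and the methylene carbon. A reaction energy is the difference between the separate, relaxed molecules of the two sides; the geometries come from B3LYP-D3(BJ)/def2-SVP and stay the same at both levels; the energies are electronic, in the gas phase. The reaction energy of this step is 11.8 kcal/mol at B3LYP-D3(BJ)/def2-SVP, 5.4 kcal/mol at ωB97M-V/def2-TZVP: the reaction energy shifts by -6.4 kcal/mol. Among the 107 steps counted for this class, the shift has its median at -6.2 kcal/mol; -6.8 kcal/mol to -5.3 kcal/mol holds eight of ten; this step is among those counted and lies inside that span. For a further step of this class, take 6.2 kcal/mol off the value at B3LYP-D3(BJ)/def2-SVP, and the result estimates its reaction energy at ωB97M-V/def2-TZVP, give or take 0.9 kcal/mol (how far the span above reaches from its median); that margin is on the change of level alone. Worked on this step, 11.8 kcal/mol less 6.2 kcal/mol makes 5.6 kcal/mol, where ωB97M-V/def2-TZVP gives 5.4 kcal/mol, 0.2 kcal/mol away, inside the margin.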